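`C[C:4](=[CH:8][CH-:2][N+:10](c1ccc([N+](=O)[O-])cc1)=[CH2:9])[CH3:7]>>C[C:4](/[CH:8]=[CH:2]\[N:10](c1ccc([N+](=O)[O-])cc1)[CH3:9])=[CH2:7]`

`C[C:4](=[CH:8][CH-:2][N+:10](c1ccccc1)=[CH2:9])[CH3:7]>>C[C:4](/[CH:8]=[CH:2]\[N:10](c1ccccc1)[CH3:9])=[CH2:7]`

One class holds both reactions shown: taken from left to right as drawn, either one is a [1,6] shift of hydrogen from a methyl group, cis to the dipole on the far carbon of the vinyl group, to the methylene end of a vinyl azomethine ylide, giving an N-methyl-1-aminodiene.

The two structures differ in one group, the aryl group on N10: the 4-nitrophenyl member carries a 4-nitrophenyl ring there, the phenyl member a phenyl ring. On the left-hand side of each reaction stands a vinyl azomethine ylide. N10 bears a positive formal charge and is doubly bonded to the methylene carbon C9; C2, bonded to N10, bears a negative formal charge and is joined to C8; C8 is doubly bonded to C4, and C4 carries two methyl groups, of which C7 holds H7. On the right-hand side stands an aminodiene in which N10 and C2 are formally neutral. In it C9 is a methyl group on N10, and C7 is a methylene end on C4. The same bonds change in both members. H7-C9 forms and H7-C7 breaks. C7-C4 rises to a double bond, and C8-C2 rises to a double bond; C4-C8 drops to a single bond, and N10-C9 drops to a single bond. The aryl ring is bonded directly to N10 on each side, and N10 is an atom whose bonds change. The nitro group of the 4-nitrophenyl member stands on the ring carbon para to N10, removed from every atom whose bonds change; the phenyl member has a hydrogen at that position.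

The level B3LYP-D3(BJ)/def2-SVP and electronic energy are common to the four reaction energies; a difference of 1.0 kcal/mol or less is too close to call; above that, the lower reaction energy is the more negative or less positive one; in the solvent model no structure is relaxed again: reactants and products stand as optimised in the gas phase; both reaction energies are defined alike: the difference between the reactant and the product, each at its lowest located minimum, with the left-hand side subtracted. The 4-nitrophenyl member's reaction energy in the gas phase amounts to -28.4 kcal/mol, the phenyl member's to -22.5 kcal/mol; the difference comes to 5.9 kcal/mol, and the lower value belongs to the 4-nitrophenyl member. Taken in a conductor-like polarizable continuum model of acetonitrile, the reaction energy is -29.7 kcal/mol in the 4-nitrophenyl member's case and -22.7 kcal/mol in the phenyl member's: the 4-nitrophenyl member is lower in reaction energy by 7.0 kcal/mol. On paper, the phenyl member's reaction forwards and the 4-nitrophenyl member's backwards add up to an exchange, whose energy is the phenyl member's reaction energy less the 4-nitrophenyl member's. On going from the gas phase to the conductor-like model of acetonitrile the reaction energy of the 4-nitrophenyl member shifts by -1.3 kcal/mol, the one of the phenyl member by -0.2 kcal/mol: the difference goes from +5.9 kcal/mol to +7.0 kcal/mol, a change of 1.1 kcal/mol. From 63 reactions of this class 58 pairs were formed and counted: by size, reaction energies shift by 0.8 kcal/mol in the median and differences change by 1.3 kcal/mol; eight in ten differences change by no more than 2.0 kcal/mol; 51 pairs can be ranked in the gas phase, and in the conductor-like model of acetonitrile the ranking is unchanged in 51, reversed in none and lost, as too close, in none; this pair was itself counted for the class. On a further pair from this class, the difference in the conductor-like model of acetonitrile can be put equal to the one in the gas phase, a rule that is off by 2.0 kcal/mol or less eight times out of ten; the lower member stays the lower in 51 of 51 pairs that can be ranked; here the difference is no steadier than a single reaction energy, whose median shift is 0.8 kcal/mol against 1.3 kcal/mol; what is measured is the change of medium, not the error of the continuum model. This pair's own difference changes by 1.1 kcal/mol between the two settings, within the rule's 2.0 kcal/mol; in the gas phase as in the conductor-like model of acetonitrile, the lower reaction energy belongs to the 4-nitrophenyl member.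

How often such an estimate holds was counted on some computed cases of the class; for further cases it may hold less often.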